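`C[Si](C)(C)[C:5]([CH2:6][O:2][CH:7]=[CH2:4])=[CH2:1]`

Bonds to sort out. C4-C1 forms. O2-C6 breaks. That is the whole list of bonds made and broken, one of each.

I start from `C[Si](C)(C)[C:5]([CH2:6][O:2][CH:7]=[CH2:4])=[CH2:1]`. O2 sits between the methylene C6 and the vinyl carbon C7. C7 is double-bonded to the terminal C4. On the other side, C6 hangs on C5, and C5 carries the trimethylsilyl group and a double bond to the terminal C1. So I have two terminal methylene ends, C4 and C1, and a chain that links them through C7, O2, C6 and C5.

Now I commit to the bookkeeping. C4-C7 drops to a single bond. C7-O2 rises to a double bond, and that gives the aldehyde. C5-C1 drops to a single bond. C6-C5 rises to a double bond. The silyl group stays on C5 throughout. The product is `C[Si](C)(C)[C:5](=[CH2:6])[CH2:1][CH2:4][CH:7]=[O:2]`.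

What does the saddle point look like? The reacting atoms form a ring of six atoms there, C1, C5, C6, O2, C7 and C4, and its shape is a boat. The saddle point and the minima on both sides were optimised at B3LYP-D3(BJ)/def2-SVP in the gas phase. Every other level named below is a single point on those geometries.

Two questions stay open. How high is the barrier of this step? And how does the number differ from one level to the next?

I need a convention before any energy: energies are given in electronic energy at B3LYP-D3(BJ)/def2-SVP in the gas phase, unless something else is named, and a barrier is counted from the reactant at its lowest located minimum.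

For all six levels side by side, the barrier in electronic energy above the reactant at its lowest located minimum in the gas phase, always with the saddle point and the minima on both sides as optimised at B3LYP-D3(BJ)/def2-SVP, comes to 32.2 kcal/mol at B3LYP-D3(BJ)/def2-SVP, 34.2 kcal/mol at B3LYP/def2-SVP, 33.8 kcal/mol at PBE0-D3(BJ)/def2-TZVP, 40.2 kcal/mol at ωB97M-V/def2-SVP, 39.6 kcal/mol at ωB97X-D/def2-SVP and 38.0 kcal/mol at ωB97X-D/def2-TZVP.

Next the reaction energies, in the same order. At the geometry's own level I find a reaction energy in electronic energy between the separate, relaxed molecules of the two sides at B3LYP-D3(BJ)/def2-SVP in the gas phase that comes to -15.2 kcal/mol. The next level yields a reaction energy in electronic energy between the separate, relaxed molecules of the two sides at B3LYP/def2-SVP//B3LYP-D3(BJ)/def2-SVP in the gas phase that comes to -15.0 kcal/mol. Then comes a reaction energy in electronic energy between the separate, relaxed molecules of the two sides at PBE0-D3(BJ)/def2-TZVP//B3LYP-D3(BJ)/def2-SVP in the gas phase that comes to -16.2 kcal/mol. The fourth level has a reaction energy in electronic energy between the separate, relaxed molecules of the two sides at ωB97M-V/def2-SVP//B3LYP-D3(BJ)/def2-SVP in the gas phase that comes to -15.7 kcal/mol. After it stands a reaction energy in electronic energy between the separate, relaxed molecules of the two sides at ωB97X-D/def2-SVP//B3LYP-D3(BJ)/def2-SVP in the gas phase that comes to -16.8 kcal/mol. The list closes with a reaction energy in electronic energy between the separate, relaxed molecules of the two sides at ωB97X-D/def2-TZVP//B3LYP-D3(BJ)/def2-SVP in the gas phase that comes to -16.8 kcal/mol.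

Now the shifts of the barrier against the geometry's own level, same order again. In electronic energy in the gas phase, the change from B3LYP-D3(BJ)/def2-SVP to B3LYP/def2-SVP//B3LYP-D3(BJ)/def2-SVP raises the barrier, counted from the reactant at its lowest located minimum, by 2.0 kcal/mol. In electronic energy in the gas phase, the change from B3LYP-D3(BJ)/def2-SVP to PBE0-D3(BJ)/def2-TZVP//B3LYP-D3(BJ)/def2-SVP raises the barrier, counted from the reactant at its lowest located minimum, by 1.6 kcal/mol. In electronic energy in the gas phase, the change from B3LYP-D3(BJ)/def2-SVP to ωB97M-V/def2-SVP//B3LYP-D3(BJ)/def2-SVP raises the barrier, counted from the reactant at its lowest located minimum, by 8.0 kcal/mol. In electronic energy in the gas phase, the change from B3LYP-D3(BJ)/def2-SVP to ωB97X-D/def2-SVP//B3LYP-D3(BJ)/def2-SVP raises the barrier, counted from the reactant at its lowest located minimum, by 7.4 kcal/mol. In electronic energy in the gas phase, the change from B3LYP-D3(BJ)/def2-SVP to ωB97X-D/def2-TZVP//B3LYP-D3(BJ)/def2-SVP raises the barrier, counted from the reactant at its lowest located minimum, by 5.8 kcal/mol.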